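Bonds to make, labels as in `O=[N+]([O-])c1ccc([N:4]=[N+:3]=[N-:1])cc1.C[C:6]#[C:8]Br>>C[c:6]1[n:4](-c2ccc([N+](=O)[O-])cc2)[n:3][n:1][c:8]1Br`: N4-C6 and N1-C8, two new bonds, and the drawing marks none that breaks. As drawn, from left to right, this step is a 1,3-dipolar cycloaddition of an azide to an alkyne. The azide is `[N-:1]=[N+:3]=[N:4]c1ccc([N+](=O)[O-])cc1`, a benzene ring with a nitro group para to a chain of three nitrogens. N4 is the chain atom bonded to the ring carbon, N3 is the middle atom with the formal plus charge, and N1 is the open end with the formal minus charge. The alkyne is `C[C:6]#[C:8]Br`: C6 carries a methyl group, C8 carries bromine, and neither alkyne carbon has a hydrogen. N4-C6 forms between the aryl-bearing nitrogen and the methyl-bearing carbon. N1-C8 forms between the open end of the azide and the bromine-bearing carbon. The product is `C[c:6]1[c:8](Br)[n:1][n:3][n:4]1-c1ccc([N+](=O)[O-])cc1`, with a five-membered ring of N4, N3, N1, C8 and C6. C6-C8, a triple bond in the alkyne, is a ring bond there, and N3-N1, a link of the azide chain, is a ring bond too. N4 has three neighbours in the product: N3, C6 and the aryl carbon. N3 and N1 carry no substituent, and the formal charges drawn on them in the azide are gone. A barrier is counted from the separated molecules; a solvent model enters by single points alone, on the geometries optimised in the gas phase; every barrier here is an electronic energy at B3LYP-D3(BJ)/def2-SVP. For this step a barrier of 16.0 kcal/mol in the gas phase stands beside one of 17.2 kcal/mol in a conductor-like polarizable continuum model of acetonitrile: the change of medium shifts the barrier by +1.2 kcal/mol. Across the 486 steps counted in this class, the median of the shifts is +2.0 kcal/mol, and +1.0 kcal/mol to +3.1 kcal/mol is the span of eight in ten; this step belongs to those counted and lies within that span. When a further step of the class is taken up, the barrier in the conductor-like model of acetonitrile is estimated as the one in the gas phase plus 2.0 kcal/mol, the margin being 1.1 kcal/mol, the span's greatest distance from the median; the margin is as wide as the shift scatters in the class and says nothing of a model's accuracy; more than half of the median shift is margin here (1.1 kcal/mol of 2.0 kcal/mol): the direction carries to a further step, the size much less so. With this step's own numbers the rule reads 16.0 kcal/mol plus 2.0 kcal/mol, or 18.0 kcal/mol, while the conductor-like model of acetonitrile gives 17.2 kcal/mol; the gap, 0.8 kcal/mol, lies inside the margin; had nothing been added, 1.2 kcal/mol would lie between the two.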